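`Clc1ccc(/[CH:9]=[S+:2]/[O-:1])cc1.CS[C:3]#[CH:8]`

The ring of atoms in which the bonds change has five members: C9, S2, O1, C8 and C3, taken in that order around the ring. Three of them come from one molecule and two from the other. The three-atom unit belongs to `Clc1ccc(/[CH:9]=[S+:2]/[O-:1])cc1`. In this molecule C9 is joined to S2 by a double bond, and S2 carries O1 by a single bond; the formal positive charge is drawn on S2 and the formal negative charge on O1, so the molecule as a whole is neutral. C9 bears one hydrogen and a phenyl ring, and this ring has a chlorine atom para to C9. Across the C9-S2 double bond the aryl group stands trans to O1. The two-atom unit belongs to `CS[C:3]#[CH:8]`. Here C3 and C8 share a triple bond. C8 is the terminal carbon and bears one hydrogen, while C3 bears a methylthio group through its sulfur atom.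

Two bonds form, both between the two molecules. C9-C3 forms between the aryl-bearing carbon and the carbon with the methylthio group, and O1-C8 forms between the oxygen and the terminal carbon. In the same step C9-S2 drops to a single bond and C3-C8 drops to a double bond. The product is `CS[C:3]1=[CH:8][O:1][S:2][C@H:9]1c1ccc(Cl)cc1`, a neutral five-membered ring in which oxygen and sulfur are neighbours and no formal charge remains. The methylthio group stays on C3, which is now a ring carbon double-bonded to C8. The hydrogen stays on C8, which also carries O1. S2 has O1 and C9 as its two ring neighbours. C9 is a ring stereocentre, drawn as one configuration, and holds its hydrogen and the chlorophenyl group.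

This reaction's class has a card, which rests on 49 reactions of our own computing; each is, as drawn, a 1,3-dipolar cycloaddition of a sulfine (a thiocarbonyl oxide) to an alkyne, and has a path that joins its two ends; all of them are computed here along the path that bonds the substituted carbon of the alkyne to the carbon end of the dipole, and vary in the group trans to the oxygen on the thiocarbonyl S-oxide's hydrogen-bearing carbon and in the group on the triple bond. The level is ωB97M-V/def2-TZVP//B3LYP-D3(BJ)/def2-SVP in the gas phase, the energies are electronic, and a barrier counts from the separated molecules. From 14.8 kcal/mol to 23.4 kcal/mol run the middle eight tenths of the card's barriers; the median of all is 16.8 kcal/mol. Tried on its own members, each left out in turn, the median of the others misses the calculated barrier by 2.6 kcal/mol on the mean; 53% of these estimates lie within two kcal/mol. Made without this reaction, the estimate is 16.9 kcal/mol. The calculation gives a barrier of 16.8 kcal/mol. Among the card's barriers this one lies inside the span that holds eight of ten. At 0.1 kcal/mol too high, the estimate's miss is smaller than the card's mean error of 2.6 kcal/mol. At the saddle point, C9-C3: between 2.29 Å and 2.43 Å in eight of ten of the card's reactions, 2.35 Å by the card's estimate, 2.33 Å in the calculation; O1-C8: between 1.92 Å and 2.09 Å in eight of ten of the card's reactions, 2.02 Å by the card's estimate, 2.04 Å in the calculation. As judged by how far its bonds have changed, the saddle point is early.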